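Here is today's problem. Take the rearrangement `C[O:3][C@@H:8](C)[N:9](O)[OH:7]>>C[O:3][N:9](O)[C@@H:8](C)[OH:7]`, in which one molecule becomes one molecule. How high is the barrier, and where does the transition state stand between the two sides? The convention for the answer is this: barriers are counted from the reactant as the data set optimised it on its own; unless something else is named they are given in electronic energy, in the gas phase, at B3LYP-D3/TZVP. The energies are the RGD1 data set's own, at B3LYP-D3/TZVP; the set assigned the saddle point to this reaction with a trained classifier and reports no path followed from it at a DFT level; bond orders and charges are ours, at B3LYP-D3(BJ)/def2-SVP on the data set's geometries. The data set lists this step in the opposite direction: the side told here as the reactant is the one that it lists as the product, and the barrier told here is counted from the data set's own energies of the saddle point and of that side.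

Now the solution, and you begin with the drawings. In the reactant `C[O:3][C@@H:8](C)[N:9](O)[OH:7]`, the carbon C8 carries a methyl group, a hydrogen, the methoxy oxygen O3 and the nitrogen N9. That nitrogen carries two hydroxyl groups, and one of them holds O7. In the product `C[O:3][N:9](O)[C@@H:8](C)[OH:7]`, C8 and N9 are bonded to each other as they were, but the methoxy oxygen sits on nitrogen and the hydroxyl oxygen O7 sits on carbon. So two neighbouring atoms have exchanged a substituent each.

Which bonds change? You read four of them off the drawings. N9-O7 breaks and C8-O3 breaks. N9-O3 forms and C8-O7 forms. The bond between C8 and N9 is drawn single on both sides.

What kind of transition state does that give? The reacting atoms are C8, N9, O3 and O7, and they form a ring of four atoms. Every oxygen in that ring is held between carbon and nitrogen. How long are the four contacts there? The calculation gives 2.06 Å for N9-O7 and 1.89 Å for C8-O3 and 2.09 Å for N9-O3 and 1.91 Å for C8-O7 at the transition state.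

How much bonding do those distances carry? A word on terms: by bond order is meant the Wiberg bond order in the IAO basis, by charge the IAO charge, at B3LYP-D3(BJ)/def2-SVP on the data set's geometries. For the two breaking bonds, the bond order of N9-O7 at the transition state, 0.31, is smaller than that of C8-O3, 0.38. For the two forming bonds, the bond order of C8-O7 at the transition state, 0.38, is larger than that of N9-O3, 0.30.

How far has each bond come? Look at the nitrogen, which gives up one oxygen and takes the other: N9-O7 has made 71% of its change in bond order at the transition state, and N9-O3 has made 27% of its change in bond order. Then look at the carbon: C8-O3 has made 61% of its change in bond order, and C8-O7 has made 39% of its change in bond order. Across the ring, the calculation finds that at the transition state, N9-O7 is further along than C8-O7, and that C8-O3 is further along than N9-O3 at the transition state.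

Where do the two oxygens stand in charge while they are held between two atoms? The calculation puts -0.48 e on O3 at the transition state and -0.66 e on O7.

So where does the saddle point stand as a whole? By the calculation, on average the four forming and breaking bonds stand at 50% of their change in bond order, and the saddle point is central.

How high is the climb? For this exchange the calculation gives a barrier of 69.5 kcal/mol in electronic energy at B3LYP-D3/TZVP in the gas phase (above the reactant as the data set optimised it on its own). And how do the two sides compare? It gives a reaction energy of -3.2 kcal/mol in electronic energy at B3LYP-D3/TZVP in the gas phase (between the molecules of the two sides, each as the data set optimised it on its own). For the way back you have a reverse barrier in electronic energy at B3LYP-D3/TZVP in the gas phase (above the product as the data set optimised it on its own) that comes to 72.7 kcal/mol.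

Answer: a barrier of 69.5 kcal/mol in electronic energy at B3LYP-D3/TZVP in the gas phase (above the reactant as the data set optimised it on its own); a central transition state.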